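Two new bonds have to be made between the diene `F[C:7]([CH:3]=[CH2:6])=[CH2:4]` and `CC1(C)CC(C)(C)[C:8]1=[S:9]`: one from a methylene end of the diene to C8, and one from the other methylene end to S9. Along the way C8-S9 drops to a single bond, C4-C7 and C3-C6 drop to single bonds, and C7-C3 rises to a double bond. The sulfur compound is a four-membered ring whose carbon bearing sulfur is flanked by two ring carbons, each carrying two methyl groups. The two methylene ends of the diene differ: C4 is attached to C7, which carries the fluorine, and C6 is attached to C3, which carries a hydrogen. Each end can bond to C8 or to S9, so two pairings are open.

One pairing is drawn in `F[C:7]([CH:3]=[CH2:6])=[CH2:4].CC1(C)CC(C)(C)[C:8]1=[S:9]>>CC1(C)CC(C)(C)[C:8]12[CH2:4][C:7](F)=[CH:3][CH2:6][S:9]2`: C4-C8 and C6-S9 form, and the product is `CC1(C)CC(C)(C)C12CC(F)=CCS2`. This route is the sulfur far from inner substituent path. The other pairing is drawn in `F[C:7]([CH:3]=[CH2:6])=[CH2:4].CC1(C)CC(C)(C)[C:8]1=[S:9]>>CC1(C)CC(C)(C)[C:8]12[CH2:6][CH:3]=[C:7](F)[CH2:4][S:9]2`: C6-C8 and C4-S9 form, and the product is `CC1(C)CC(C)(C)[C:8]12[CH2:6][CH:3]=[C:7](F)[CH2:4][S:9]2`. This route is the sulfur near inner substituent path. Both products contain a new six-membered ring that shares one carbon with the four-membered ring of the starting material. Sulfur stands on C6 in the one product and on C4, next to the fluorine-bearing C7, in the other.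

Three questions are open. How far have the new bonds come at each transition state? How high is the barrier on each path? And what sets the two transition states apart?

Bond orders are Wiberg bond orders in the IAO basis and charges are IAO charges, at B3LYP-D3(BJ)/def2-SVP. On the place of the saddle points along their paths, the transition state is early in both paths. Set against each other, the two paths are about the same in the mean share of their change in bond order that the two forming bonds have made and the synchronicity, all at the transition state. Within a single path the two forming bonds can also be compared: at the transition state of the sulfur near inner substituent path, C6-C8 and C4-S9 are about equally far along.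

Now the energies of the two routes; what follows is electronic energy at ωB97M-V/def2-TZVP on geometries from B3LYP-D3(BJ)/def2-SVP in the gas phase, with each barrier counted from the separated molecules, wherever nothing else is named. For the two pairings, going from the sulfur far from inner substituent path to the sulfur near inner substituent path raises the barrier in electronic energy above the separated molecules at ωB97M-V/def2-TZVP//B3LYP-D3(BJ)/def2-SVP in the gas phase by 1.6 kcal/mol, from 20.0 kcal/mol to 21.6 kcal/mol. The sulfur far from inner substituent path is favoured over the sulfur near inner substituent path, of the paths computed.

The reacting atoms offer a place to compare the two saddle points, pair by pair. The atoms meeting in C4-C8 show C4 with a charge of -0.31 e at the transition state of the sulfur far from inner substituent path and C8 with a charge of -0.09 e. The atoms meeting in C6-S9 show C6 with a charge of -0.23 e and S9 with a charge of -0.11 e. In the other pairing, the atoms meeting in C6-C8 show C6 with a charge of -0.25 e at the transition state of the sulfur near inner substituent path and C8 with a charge of -0.11 e. The atoms meeting in C4-S9 show C4 with a charge of -0.29 e and S9 with a charge of -0.08 e. Sulfur is the atom to set side by side: the charge on S9 at the transition state of the sulfur far from inner substituent path, -0.11 e, is more negative than that at the transition state of the sulfur near inner substituent path, -0.08 e.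

Between the two products, the reaction energy in electronic energy between the separate, relaxed molecules of the two sides at ωB97M-V/def2-TZVP//B3LYP-D3(BJ)/def2-SVP in the gas phase on the sulfur far from inner substituent path, -35.4 kcal/mol, and that on the sulfur near inner substituent path, -34.5 kcal/mol, are about the same. A final comparison returns to the barriers: the barrier in electronic energy above the separated molecules at B3LYP-D3(BJ)/def2-SVP in the gas phase on the sulfur near inner substituent path, 15.3 kcal/mol, is higher than that on the sulfur far from inner substituent path, 13.2 kcal/mol.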